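What has to happen, bond by bond, for these two open-chain molecules to close into one five-membered ring, and what does that closure cost? Let us put the reaction on the board: `C[CH:3]=[N+:9]=[N-:1].CS[CH:2]=[CH2:6]>>CS[C@@H:2]1[C@@H:3](C)[N:9]=[N:1][CH2:6]1`. To fix names, partner A is `C[CH:3]=[N+:9]=[N-:1]`, which bears N1, C3 and N9, and partner B is `[CH2:6]=[CH:2]SC`, which bears C2 and C6.

We read the drawing. In partner A, C3 carries a methyl group and a hydrogen, and it is joined through N9 to the terminal N1. In partner B, C2 carries the methylthio group, and C6 is the plain methylene end. In the product C3-C2 forms and N1-C6 forms, so the ring runs through C3, C2, C6, N1 and N9, five atoms in all. The substituted carbon of one partner meets the substituted carbon of the other, and the terminal nitrogen takes the methylene end. Inside each partner the multiple bonds have to give way: C2-C6 drops to a single bond, and so does C3-N9.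

That leaves us with questions. How close have the partners come at the saddle point? Has one new bond run on while the other waits? Where between the two ends does the saddle point lie?

For the distances, the calculation gives lengths of 2.23 Å for C3-C2 and 2.27 Å for N1-C6 at the transition state. For comparison, the finished ring has C3-C2 measuring 1.54 Å at the product end of the path and N1-C6 measuring 1.49 Å. Lengths alone are awkward to weigh across a carbon-carbon and a nitrogen-carbon contact, so we turn to bond orders; by bond order is meant the Wiberg bond order in the IAO basis, by charge the IAO charge, at B3LYP-D3(BJ)/def2-SVP. On that measure the bond order of C3-C2 at the transition state, 0.34, and that of N1-C6, 0.31, are about the same. The calculation finds that C3-C2 and N1-C6 are about equally far along at the transition state, and the path has a single stage. How much of the change is done? On average the two forming bonds stand at 33% of their change in bond order at the transition state, and the transition state is early. The old multiple bonds tell us the state of the partners there: the calculation gives C2-C6 with a bond order of 1.60 at the transition state and C3-N9 with a bond order of 1.29.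

Now we need energies, and a word on conventions comes with them: unless something else is named, an energy here is a free energy (harmonic, 1 M) at ωB97M-V/def2-SVP on geometries from B3LYP-D3(BJ)/def2-SVP in the gas phase, and a barrier is counted from the complex of the two partners. Which partner pays for being bent into shape? In the calculation, the electronic distortion energy of partner A at B3LYP-D3(BJ)/def2-SVP in the gas phase, 17.8 kcal/mol, is larger than that of partner B, 9.0 kcal/mol.

Then the height of the climb and the landing place. The calculation gives a barrier of 20.1 kcal/mol in free energy (harmonic, 1 M) above the complex of the two partners at ωB97M-V/def2-SVP//B3LYP-D3(BJ)/def2-SVP in the gas phase. How does that number depend on the functional? The calculation shows that on this one geometry the barrier in free energy (harmonic, 1 M) above the complex of the two partners in the gas phase comes to 19.6 kcal/mol at B3LYP-D3(BJ)/def2-SVP, 20.4 kcal/mol at B3LYP-D3(BJ)/def2-TZVP, 22.4 kcal/mol at M06-2X/def2-TZVP, 18.3 kcal/mol at PBE0-D3(BJ)/def2-SVP and 20.1 kcal/mol at ωB97M-V/def2-SVP. At the far end of the path, with the ring closed, the calculation gives a reaction energy of -30.1 kcal/mol in free energy (harmonic, 1 M) between the minima at the two ends of the path at ωB97M-V/def2-SVP//B3LYP-D3(BJ)/def2-SVP in the gas phase.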